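`[n:11]1(-[c:4]2[cH:7]ccc[c:8]2[F:2])[c:3]([S:1][CH:5](C)C)[n:6]n[c:10]1[CH2:9]Oc1ccccc1`

The part that moves is N11-C4, the single bond from the five-membered ring to the fluorinated benzene ring. I draw the whole molecule and keep my eye on that bond. `[n:11]1(-[c:4]2[cH:7]ccc[c:8]2[F:2])[c:3]([S:1][CH:5](C)C)[n:6]n[c:10]1[CH2:9]Oc1ccccc1` No bond forms or breaks: this is a biaryl-type turn through the plane. I name the neighbours of the axle first. Around N11-C4, C3 bears a sulfur substituent, C10 bears a methylene carbon, C8 bears a fluorine and C7 bears a hydrogen. I follow the arms outward. S1 carries an isopropyl group through C5. The methylene on C10 carries a phenoxy group. Now I spin the benzene ring in my head. Going through the plane brings C3 past C7 and C10 past C8. The source of both energies and geometries is OrbMol v2, a neural network potential.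

The forecaster began at the axis and treated the molecule as a biaryl with only one open ortho position. At the minimum the forecaster pictured the rings not far from perpendicular, as the triazole nitrogen's lone pair belonged to its own aromatic system and the flanking groups pushed the aryl ring aside. The small fluorine, perhaps with a friendly contact to the methylene hydrogens, seemed to allow some departure from a true right angle. In the flat form the forecaster saw sulfur pressing on H7 and the methylene pressing on the fluorine, but the long bond to sulfur and the splayed exterior angles of a five-membered ring held both pairs apart. Bending bonds outward, slight puckering and turning of the isopropyl and phenoxymethyl groups, with C5 leaving the plane, promised further relief. The forecaster therefore judged the barrier moderate, well below that of a hindered six-membered biaryl, yet substantial given the simultaneous contacts on both edges.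

Now I open the calculation. What does the twist do along the path? The twist of one ring against the other reads 7° in the transition structure, against about 65° in the first minimum and about 75° in the second minimum. The guess of 76° for the twist at the start was about 11° too wide. The torsion angle C3-N11-C4-C8 measures 176° at the saddle point. I go round the edges next. At the saddle point, where C3 meets C7, S1···H7 is down to 2.21 Å. On the edge where C10 faces C8, the closest contact at the transition state is H9···F2 at 2.12 Å. What happens at the axle itself? In the first minimum N11-C4 is 1.42 Å, at the transition state 1.44 Å, in the second minimum 1.42 Å. In the first minimum the angle C10-N11-C4 is 128°, at the transition state 132°, in the second minimum 129°. I check the sulfur arm too. The group joined through S1-C3 turns as well. The dihedral angle C5-S1-C3-N6 is -22° at the transition state. I turn to the energies. Gas-phase electronic energy is meant, counted from the starting form, unless said otherwise. I write down a barrier of 19.3 kcal/mol in electronic energy. A single starting conformer underlies the barrier. Beside it I put a free energy barrier of 20.3 kcal/mol at 298 K (low modes after Grimme). The forecast of 12.0 kcal/mol for the barrier in electronic energy was 7.3 kcal/mol too low. Where does the path end? The end lies at 0.4 kcal/mol in electronic energy against the start, which counts as level. In free energy at 298 K the end lies at 0.3 kcal/mol against the start. The potential was trained to match ωB97M-V in def2-TZVPD. One limit stays in my notes. Only this passage was computed, not the one that brings C3 past C8.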